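`C/[N:2]=[CH:8]/[CH:5]=[C:3](/c1c(F)c(F)c(F)c(F)c1F)[O:7][C:1](C)=O`

What sits on and next to the reacting atoms? N2 carries a methyl group and is joined by a double bond to C8, a carbon bearing one hydrogen. C8 is linked to C5, which also bears one hydrogen, and C5 is joined by a double bond to C3. C3 carries a pentafluorophenyl ring and O7, and O7 bears an acetyl group, whose carbonyl carbon is C1. The reaction as drawn is `C/[N:2]=[CH:8]/[CH:5]=[C:3](/c1c(F)c(F)c(F)c(F)c1F)[O:7][C:1](C)=O>>C[N:2](/[CH:8]=[CH:5]\[C:3](c1c(F)c(F)c(F)c(F)c1F)=[O:7])[C:1](C)=O`.

As drawn, from left to right, this step is a 1,5-shift of an acyl group from oxygen to nitrogen.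

Which atoms does the acetyl group leave and reach? O7 and N2 are the two ends of a five-atom chain: O7, C3, C5, C8, N2. The O7-C1 bond breaks and the new N2-C1 bond forms. C1 keeps its methyl group and its carbonyl oxygen.

What changes along the chain between those two ends? The C3-O7 bond rises to a double bond, and the C5-C3 bond drops to a single bond. The C8-C5 bond rises to a double bond, and the N2-C8 bond drops to a single bond. The pentafluorophenyl ring stays on C3, and none of its bonds is among those that change.

How do the ends stand in the reactant as drawn? Across the C5-C3 double bond, C8 and O7 lie cis. Across the N2-C8 double bond, the methyl group on N2 and C5 lie trans.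

What is new in the product? N2 now bears three carbons: its methyl group, C1 of the acetyl group, and C8, which makes it an amide nitrogen. C3 is a ketone carbon, with O7 as its carbonyl oxygen. N2 and C3 stand cis on the new C8-C5 double bond.

Barriers from the reactant at its lowest located minimum, in electronic energy, in the gas phase, on geometries optimised at B3LYP-D3(BJ)/def2-SVP.

Between B3LYP-D3(BJ)/def2-SVP and ωB97M-V/def2-TZVP this step's barrier moves by +2.3 kcal/mol: from 10.9 kcal/mol to 13.2 kcal/mol.

The class's own record, 96 steps computed alike: a median move of +2.3 kcal/mol, eight of ten from +1.2 kcal/mol to +3.1 kcal/mol: this step lies inside that span.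

What to allow for on a next step of this class computed alike: 1.1 kcal/mol around the barrier at B3LYP-D3(BJ)/def2-SVP with the class's median added, as in eight of ten or more of these steps.

For this step too the sum came within the allowance: 13.2 kcal/mol, 0.0 kcal/mol from its barrier at ωB97M-V/def2-TZVP; with nothing added the two barriers lie 2.3 kcal/mol apart; this step is one of the 96 steps counted.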